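Note to self on this step. Bonds to account for in `N#C[C:5]1=[C:2](c2c(F)c(F)c(F)c(F)c2F)[C@H:7]2O[C@@H:8]1[CH:6]=[CH:1]2>>N#C[c:5]1[c:2](-c2c(F)c(F)c(F)c(F)c2F)[cH:7]o[cH:8]1.[CH:1]#[CH:6]`: C7-C1 breaks and C8-C6 breaks, and no pair of atoms that starts out unbonded ends up bonded. Everything else is bond order shifting along bonds that are already there.

The reactant, atom by atom. Six carbons make a ring: C1, C6, C8, C5, C2, C7, closing back on C1. An oxygen bridges C7 and C8, the two bridgehead carbons, and each of these carries one hydrogen. The six-membered ring has two double bonds as drawn, C2-C5 and C6-C1. C2 carries the pentafluorophenyl group, C5 carries the cyano group, and C1 and C6 carry one hydrogen each.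

Now follow the two breaks. C1 and C6 leave as a two-carbon fragment, C6-C1 rises to a triple bond, and that fragment is acetylene. C7 and C8 each keep the oxygen. What remains is a five-membered ring of C7, C2, C5, C8 and the oxygen. In it C7-C2 rises to a double bond, C5-C8 rises to a double bond, and C2-C5 drops to a single bond. That ring is a furan, with the cyano group and the pentafluorophenyl group on neighbouring carbons and a hydrogen on each of the two carbons beside the oxygen. Both groups stay on their carbons throughout. Read backwards, the drawing is acetylene adding across C7 and C8 of that furan, so this step is the reverse of a cycloaddition. One neutral molecule goes to two neutral molecules, and the drawing has no formal charge anywhere.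

How high is the saddle point on the way from the bicycle to the two products?

Each number in a solvent rests on single points at the gas-phase geometries, in electronic energy at B3LYP-D3(BJ)/def2-SVP, and is set against the gas phase; the barrier is counted from the minimum at the reactant end of the path; up to 0.5 kcal/mol counts as about the same. The calculation gives this step a barrier of 38.6 kcal/mol in the gas phase. In the conductor-like model acetonitrile lowers the barrier by 0.2 kcal/mol and toluene lowers it by 0.1 kcal/mol: both count as about the same as in the gas phase. In SMD acetonitrile raises the barrier by 1.2 kcal/mol and toluene raises it by 1.6 kcal/mol. The two continuum models part most for toluene: SMD gives a barrier 1.7 kcal/mol higher than the conductor-like model. Charges are IAO charges. The labelled atoms are the six ring carbons C1, C2, C5, C6, C7 and C8 of the reactant as drawn; at them C7-C1 and C8-C6 break, C7-C2 and C5-C8 rise to double bonds, C6-C1 rises to a triple bond and C2-C5 drops to a single bond. Signs aside, the labelled atoms bear about as much charge at the transition state as at the reactant end of the path. Take 100 steps computed alike whose labelled atoms bear about as much charge, signs aside, at the transition state: acetonitrile in the conductor-like model lowers the barrier in 46 of them, leaves it about the same in 36 and raises it in 18; this step is among the 36 with about the same barrier; in SMD acetonitrile raises this step's barrier.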